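`c1(nnc(s1)-c1[n:4][n:9](-[c:2]2[c:7](ccc[c:6]2[Cl:1])[Cl:5])[c:3](cc1=O)[CH3:8])Nc1c(F)cccc1`

We start with what sits beside the moving part, the bond N9-C2 in this drawing: `c1(nnc(s1)-c1[n:4][n:9](-[c:2]2[c:7](ccc[c:6]2[Cl:1])[Cl:5])[c:3](cc1=O)[CH3:8])Nc1c(F)cccc1`. Of the four atoms beside the axis, C3 bears a methyl group, N4 is bare, C7 bears a chlorine and C6 bears a chlorine. No bond forms or breaks: this is a rotation about the bond linking two aromatic rings, through the plane. Going through the plane brings C3 past C6 and N4 past C7. Geometries and energies rest on OrbMol v2, a neural network potential.

The forecaster, given only the drawing and the motion, reasoned that flattening forced two contacts at once: a severe steric clash of the chlorine on C6 with the methyl on C3, and a milder but electrostatically repulsive meeting of the chlorine on C7 with the lone pair of N4. Little conjugation was on offer to pay for this, since the lone pair of the ring nitrogen was already committed to the ring and its carbonyl. The forecaster therefore took the start to be nearly perpendicular, with a small tilt away from the methyl leaving the ring planes just short of that. In the flat transition state it pictured the strain being relieved by splayed exocyclic angles at N9 and C2, by methyl and chlorine bending out of plane, by buckling of both rings and by a slight stretch of N9-C2. The methyl hydrogens could rotate out of the way, it thought, and the distant thiadiazole and fluoroaniline portion played almost no part. The likeness to a biaryl with three ortho groups and a bare nitrogen in the fourth position set its estimate of the barrier, and the lone pair repulsion nudged that estimate slightly upward.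

Now we put the calculation on the board, geometry first. The angle between the two ring planes goes from about 90° in the form it leaves to 17° at the saddle and to about 85° in the form it reaches. On the twist at the start the forecaster gave 85°, which is about 5° too narrow. On the edge where C3 faces C6, the closest contact at the saddle point is H8···Cl1 at 2.56 Å; where N4 passes C7, the nearest approach is N4···Cl5 at 2.66 Å. At the saddle point the torsion C3-N9-C2-C7 comes to 164°, and N9-C2 comes to 1.45 Å at the transition state, against 1.43 Å in the form it leaves and 1.43 Å in the form it reaches. The angle N4-N9-C2 goes from 113° through 109° in the transition structure to 113°.

We turn next to the energies. The potential approximates ωB97M-V with def2-TZVPD. With that in hand we total the climb. The measure is gas-phase electronic energy, from the starting minimum, unless said otherwise. We write down a barrier of 42.6 kcal/mol in electronic energy. The path started from one initial conformer. Beside it we write 43.5 kcal/mol as the free energy of activation at 298 K (low modes treated after Grimme). The guess of 23.0 kcal/mol for the barrier in electronic energy ended up 19.6 kcal/mol too low. End minus start is 0.1 kcal/mol in electronic energy, too little to call one the lower, and the free energy of the step at 298 K comes to 0.1 kcal/mol. A turn in the opposite sense is equivalent in the drawing, as one ring is symmetric about the axis, and was not computed.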